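Which of the two new bonds has come further at the saddle point of this step, and where on the path does that saddle point lie? The answer starts from the drawing: `CC[C:1]#[N+:5][CH2-:7].C1C[C:6](=[O:8])C1>>CC[C:1]1=[N:5][CH2:7][O:8][C:6]12CCC2`.

As drawn, from left to right, this step is a 1,3-dipolar cycloaddition of a nitrile ylide to a carbonyl group.

Partner A is `[CH2-:7][N+:5]#[C:1]CC`, which bears C1, N5 and C7, and partner B is `[O:8]=[C:6]1CCC1`, which bears C6 and O8. Partner A carries an ethyl group on C1, a formal positive charge on N5 and a formal negative charge on its methylene end, C7. Partner B is a ketone with a four-membered ring: C6 is the carbonyl carbon, flanked by two ring methylene groups, and O8 is the carbonyl oxygen. Two bonds must form, C1-C6 and C7-O8, the triple bond C1-N5 drops to a double bond, and the carbonyl bond C6-O8 drops to a single bond. The product holds a five-membered ring that shares one carbon with the four-membered ring.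

Three things stay open. Do the bonds change in a single event, or does something lie between the ends of the path? Which partner hands charge to the other? How far has each new bond come at the saddle point?

On the course of the path, along the path the bonds change in one stage. The optimised saddle point shows 2.09 Å for C1-C6 and 2.46 Å for C7-O8 at the transition state. The finished ring has C1-C6 at 1.52 Å at the product end of the path and C7-O8 at 1.43 Å. Lengths are one measure and bond orders another. Bond orders are Wiberg bond orders in the IAO basis and charges are IAO charges, at B3LYP-D3(BJ)/def2-SVP. The transition state carries a bond order of 0.38 for C1-C6 at the transition state and a bond order of 0.16 for C7-O8. In terms of progress, C1-C6 has covered 38% of the way to its product bond order, and C7-O8 has covered 16% of the way to its product bond order. C1-C6 is further along than C7-O8 at the transition state, and along the path C1-C6 changes before C7-O8. The bonds already present carry a bond order of 1.62 for C6-O8 at the transition state and a bond order of 1.58 for C7-N5. Where does this place the saddle point? The transition state is early, and on average the two forming bonds stand at 27% of their change in bond order at the transition state.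

Which partner gives electrons? Partner A has given up 0.29 e of charge at the transition state, and partner B has taken up 0.29 e of charge at the transition state. Which pair of frontier orbitals lies closer? The gap from the HOMO of partner B to the LUMO of partner A at B3LYP-D3(BJ)/def2-SVP, 6.7 eV, is larger than the gap from the HOMO of partner A to the LUMO of partner B at B3LYP-D3(BJ)/def2-SVP, 4.5 eV. The methylene end starts with -0.29 e on C7 at the reactant end of the path and reaches -0.14 e on C7 at the transition state. The carbonyl oxygen starts with -0.39 e on O8 at the reactant end of the path and reaches -0.49 e on O8 at the transition state.

Now the height of the climb and the end of the step. Unless something else is named, an energy here is an electronic energy at B3LYP-D3(BJ)/def2-TZVP on geometries from B3LYP-D3(BJ)/def2-SVP in the gas phase, and a barrier is counted from the complex of the two partners. Keeping the structures of the saddle point and of the minima on both sides as B3LYP-D3(BJ)/def2-SVP gave them, the barrier in electronic energy above the complex of the two partners in the gas phase is 8.6 kcal/mol at B3LYP-D3(BJ)/def2-SVP, 8.4 kcal/mol at M06-2X/6-311+G(d,p), 6.4 kcal/mol at PBE0-D3(BJ)/def2-SVP, 9.7 kcal/mol at ωB97X-D/def2-TZVP and 8.4 kcal/mol at B3LYP-D3(BJ)/def2-TZVP. The step ends with a -43.8 kcal/mol reaction energy in electronic energy between the minima at the two ends of the path at B3LYP-D3(BJ)/def2-TZVP//B3LYP-D3(BJ)/def2-SVP in the gas phase. On the same geometries the more reliable ωB97M-V/def2-TZVP puts this step's reaction energy about 12 kcal/mol lower than B3LYP-D3(BJ)/def2-TZVP does, which would make it about -56 kcal/mol.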